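`C/[CH:10]=[CH:5]/C1OCCO1.C[C:2](=[O:4])[O:3][OH:9]`

Start with the alkene. C10 carries a methyl group, and C5 carries a ring carbon that stands between two oxygens, a cyclic acetal of five ring atoms. The other molecule has a peroxy group joined to a carbonyl: O9 carries H9 and is joined to O3, and O3 is joined to C2, which is double-bonded to O4.

The step as drawn is `C/[CH:10]=[CH:5]/C1OCCO1.C[C:2](=[O:4])[O:3][OH:9]>>C[C@H:10]1[C@H:5](C2OCCO2)[O:9]1.C[C:2]([OH:4])=[O:3]`.

As drawn, from left to right, this step is an epoxidation of an alkene by a peracid (the Prilezhaev reaction).

Reading across the arrow, O9 ends up on both alkene carbons, so C10-O9 and C5-O9 form. O9-O3 breaks. O9-H9 breaks and H9-O4 forms, which moves the hydrogen onto the carbonyl oxygen. C10-C5 drops to a single bond, C2-O4 drops to a single bond, and O3-C2 rises to a double bond.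

The forecaster thought the methyl group on C10 would speed the attack of the oxygen a little. It reasoned that the acetal carbon on C5 would draw electron density from the double bond. The forecaster concluded that the two effects would partly cancel. It judged the alkene to be about as reactive as a simple dialkyl alkene. The hydrogen transfer was thought to help by avoiding a buildup of charge. The forecaster reasoned that a weak oxygen-oxygen bond and the alkene pi bond would be traded for two strong carbon-oxygen bonds and a stable acid. It expected the three-membered ring to give back part of that gain.

How high is the climb to the saddle point? The level is ωB97M-V/def2-TZVP//B3LYP-D3(BJ)/def2-SVP in the gas phase, the energies are given in electronic energy and a barrier is counted from the separated molecules, unless something else is named. The calculation gives a 20.7 kcal/mol barrier in electronic energy above the separated molecules at ωB97M-V/def2-TZVP//B3LYP-D3(BJ)/def2-SVP in the gas phase. The blind forecast of 15.0 kcal/mol for the barrier in electronic energy above the separated molecules at ωB97M-V/def2-TZVP//B3LYP-D3(BJ)/def2-SVP in the gas phase came out 5.7 kcal/mol too low.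

The same structures can be scored again with other methods. With the saddle point and the minima on both sides kept as optimised at B3LYP-D3(BJ)/def2-SVP, the barrier in electronic energy above the separated molecules in the gas phase comes to 8.5 kcal/mol at B3LYP-D3(BJ)/def2-SVP, 11.5 kcal/mol at B3LYP-D3(BJ)/def2-TZVP, 21.7 kcal/mol at M06-2X/6-311+G(d,p) and 20.7 kcal/mol at ωB97M-V/def2-TZVP. In electronic energy in the gas phase, the change from B3LYP-D3(BJ)/def2-SVP to B3LYP-D3(BJ)/def2-TZVP//B3LYP-D3(BJ)/def2-SVP raises the barrier, counted from the separated molecules, by 3.0 kcal/mol. Next, in electronic energy in the gas phase, the change from B3LYP-D3(BJ)/def2-SVP to M06-2X/6-311+G(d,p)//B3LYP-D3(BJ)/def2-SVP raises the barrier, counted from the separated molecules, by 13.2 kcal/mol.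

Now for where the step leads. The path closes with a -56.9 kcal/mol reaction energy in electronic energy between the minima at the two ends of the path at ωB97M-V/def2-TZVP//B3LYP-D3(BJ)/def2-SVP in the gas phase. The same path also carries a -56.8 kcal/mol reaction energy in electronic energy between the minima at the two ends of the path at B3LYP-D3(BJ)/def2-SVP in the gas phase. The two sides come to a -52.6 kcal/mol reaction energy in electronic energy between the separate, relaxed molecules of the two sides at ωB97M-V/def2-TZVP//B3LYP-D3(BJ)/def2-SVP in the gas phase. The blind forecast of -52.0 kcal/mol for the reaction energy in electronic energy between the separate, relaxed molecules of the two sides at ωB97M-V/def2-TZVP//B3LYP-D3(BJ)/def2-SVP in the gas phase came out 0.6 kcal/mol too high, which counts as a hit.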